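Student: If I keep one saddle point and change the level of theory, how far does the barrier of this step differ?

Tutor: Let us take it patiently and look at the drawing: `CO[C@@H:2]1[CH:7]=[C:5](c2ccoc2)[C:9]1=O>>CO/[CH:2]=[CH:7]/[C:5](c1ccoc1)=[C:9]=O`. In the reactant, C2, C7, C5 and C9 make up a four-membered ring. C2 carries a methoxy group and a hydrogen, C7 carries a hydrogen, C5 carries a furan ring, and C9 is the carbonyl carbon. C9-C2 breaks, and the chain that is left has the methoxy group at one end and the carbonyl carbon C9 at the other. On the product side, C7-C2 rises to a double bond, C9-C5 rises to a double bond, and C5-C7 drops to a single bond.

As drawn, from left to right, this step is an electrocyclic ring opening of a cyclobutenone to a vinylketene.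

The saddle point and the minima on both sides were optimised at B3LYP-D3(BJ)/def2-SVP, and each other level you will meet is a single point on those geometries. That leaves plain questions to put. How high is the barrier at each level? Where does the reaction energy lie at each? And how far does each single point stand from the geometry's own level?

The level is B3LYP-D3(BJ)/def2-SVP in the gas phase, the energies are given in electronic energy and a barrier is counted from the reactant at its lowest located minimum, unless something else is named. The calculation starts with a barrier that comes to 23.1 kcal/mol above the reactant at its lowest located minimum, in electronic energy at B3LYP-D3(BJ)/def2-SVP in the gas phase. The first single point brings a barrier that comes to 25.5 kcal/mol above the reactant at its lowest located minimum, in electronic energy at PBE0-D3(BJ)/def2-SVP//B3LYP-D3(BJ)/def2-SVP in the gas phase. The second brings a barrier that comes to 26.3 kcal/mol above the reactant at its lowest located minimum, in electronic energy at M06-2X/def2-TZVP//B3LYP-D3(BJ)/def2-SVP in the gas phase. The third brings a barrier that comes to 27.3 kcal/mol above the reactant at its lowest located minimum, in electronic energy at ωB97M-V/def2-TZVP//B3LYP-D3(BJ)/def2-SVP in the gas phase.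

Now the reaction energies, in the same order of levels. The step comes out with a -2.1 kcal/mol reaction energy between the reactant and the product, each at its lowest located minimum, in electronic energy at B3LYP-D3(BJ)/def2-SVP in the gas phase. Next stands a 2.0 kcal/mol reaction energy between the reactant and the product, each at its lowest located minimum, in electronic energy at PBE0-D3(BJ)/def2-SVP//B3LYP-D3(BJ)/def2-SVP in the gas phase. After that comes a -2.2 kcal/mol reaction energy between the reactant and the product, each at its lowest located minimum, in electronic energy at M06-2X/def2-TZVP//B3LYP-D3(BJ)/def2-SVP in the gas phase. The third single point brings a 0.5 kcal/mol reaction energy between the reactant and the product, each at its lowest located minimum, in electronic energy at ωB97M-V/def2-TZVP//B3LYP-D3(BJ)/def2-SVP in the gas phase.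

Now set each single point beside the geometry's own level, again in that order. Taking the levels in turn, set against B3LYP-D3(BJ)/def2-SVP, PBE0-D3(BJ)/def2-SVP//B3LYP-D3(BJ)/def2-SVP raises the barrier, counted from the reactant at its lowest located minimum, by 2.4 kcal/mol; both barriers are in electronic energy in the gas phase. Next, set against B3LYP-D3(BJ)/def2-SVP, M06-2X/def2-TZVP//B3LYP-D3(BJ)/def2-SVP raises the barrier, counted from the reactant at its lowest located minimum, by 3.2 kcal/mol; both barriers are in electronic energy in the gas phase. Then, set against B3LYP-D3(BJ)/def2-SVP, ωB97M-V/def2-TZVP//B3LYP-D3(BJ)/def2-SVP raises the barrier, counted from the reactant at its lowest located minimum, by 4.2 kcal/mol; both barriers are in electronic energy in the gas phase.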